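What stands on the reacting atoms? In the diene `[CH2:9]=[C:1](C)[C:3](=[CH2:4])F`, C1 bears a methyl group and C3 a fluorine, while C9 and C4 are the two methylene ends. In the aldehyde `COC[CH:8]=[O:5]`, C8 bears a hydrogen and a methoxymethyl group and is doubly bonded to O5. The product `COC[C@H:8]1[CH2:4][C:3](F)=[C:1](C)[CH2:9][O:5]1` tells which bonds must change. C4-C8 forms and C9-O5 forms. C4-C3, C1-C9 and C8-O5 each drop to a single bond, and C3-C1 rises to a double bond. At the transition state the reacting atoms form a ring of six atoms, in the endo shape.

How high should the climb be? The forecaster reasoned that a carbonyl group is a poorer partner than an alkene for a neutral diene. It reasoned that the methoxymethyl group offers no conjugation and only a slight inductive pull on the carbonyl carbon. The methyl group was expected to help mildly, and the fluorine was expected to add only modestly to the diene's reactivity. The forecaster thought the reaction energy should be clearly negative, since two pi bonds become two sigma bonds. It reasoned that the new carbon-oxygen bond would repay the lost carbonyl pi bond only partly.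

Before any number, its convention has to be known: what follows is electronic energy at ωB97M-V/def2-TZVP on geometries from B3LYP-D3(BJ)/def2-SVP in the gas phase wherever nothing else is named, with each barrier counted from the separated molecules. For this saddle point the calculation finds a barrier in electronic energy above the separated molecules at ωB97M-V/def2-TZVP//B3LYP-D3(BJ)/def2-SVP in the gas phase that comes to 21.7 kcal/mol. On the height, the blind forecast of 24.0 kcal/mol for the barrier in electronic energy above the separated molecules at ωB97M-V/def2-TZVP//B3LYP-D3(BJ)/def2-SVP in the gas phase lies 2.3 kcal/mol over the calculated value. The blind forecast of -28.0 kcal/mol for the reaction energy in electronic energy between the separate, relaxed molecules of the two sides at ωB97M-V/def2-TZVP//B3LYP-D3(BJ)/def2-SVP in the gas phase lies 1.7 kcal/mol over the calculated value and counts as a hit.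

Which kind of energy is meant? Step by step, going from electronic energy to electronic energy with zero-point energy at B3LYP-D3(BJ)/def2-SVP in the gas phase raises the barrier, counted from the separated molecules, by 1.7 kcal/mol. With thermal terms, going from electronic energy to enthalpy at B3LYP-D3(BJ)/def2-SVP in the gas phase raises the barrier, counted from the separated molecules, by 1.1 kcal/mol. The free energy of activation is the difference in free energy between the saddle point and the starting molecules, the quantity that enters a rate constant. Here going from electronic energy to free energy (harmonic, 1 atm) at B3LYP-D3(BJ)/def2-SVP in the gas phase raises the barrier, counted from the separated molecules, by 14.4 kcal/mol. How are the low modes handled? With them treated after Grimme, the computed result is a barrier in free energy (low modes after Grimme, 1 atm) above the separated molecules at ωB97M-V/def2-TZVP//B3LYP-D3(BJ)/def2-SVP in the gas phase that comes to 36.8 kcal/mol. Which standard state? The other choice gives a barrier in free energy (low modes after Grimme, 1 M) above the separated molecules at ωB97M-V/def2-TZVP//B3LYP-D3(BJ)/def2-SVP in the gas phase that comes to 34.9 kcal/mol.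

What do other levels give on the same geometries? Side by side, the barrier in electronic energy above the separated molecules in the gas phase, always with the saddle point and the minima on both sides as optimised at B3LYP-D3(BJ)/def2-SVP, comes to 16.0 kcal/mol at B3LYP-D3(BJ)/def2-SVP, 15.4 kcal/mol at B3LYP-D3(BJ)/6-31G(d), 18.1 kcal/mol at M06-2X/6-31G(d), 17.1 kcal/mol at PBE0-D3(BJ)/def2-TZVP and 21.7 kcal/mol at ωB97M-V/def2-TZVP. Taken singly, set against B3LYP-D3(BJ)/def2-SVP, B3LYP-D3(BJ)/6-31G(d)//B3LYP-D3(BJ)/def2-SVP moves the barrier, counted from the separated molecules, by 0.6 kcal/mol, which counts as about the same, both in electronic energy in the gas phase. Next, set against B3LYP-D3(BJ)/def2-SVP, M06-2X/6-31G(d)//B3LYP-D3(BJ)/def2-SVP raises the barrier, counted from the separated molecules, by 2.1 kcal/mol, both in electronic energy in the gas phase. Finally, set against B3LYP-D3(BJ)/def2-SVP, PBE0-D3(BJ)/def2-TZVP//B3LYP-D3(BJ)/def2-SVP raises the barrier, counted from the separated molecules, by 1.1 kcal/mol, both in electronic energy in the gas phase.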